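Bonds to make and break, by label, in `C#[C:5][N:1](O)[C:2](N)=[O:4]>>C#[C:5][O:4]/[C:2](N)=[N:1]/O`: C5-O4 and N1-C5. A carbon-oxygen bond forms, a carbon-nitrogen bond breaks, a carbon-nitrogen single bond becomes a double bond and a carbon-oxygen double bond becomes a single bond: this pattern the step shares with the other members of its class, steps that start from one molecule, all from two public data sets, all recomputed alike. For the class it counts which bonds change and which of them share an atom, nothing else in the molecule; no member has more than 10 non-hydrogen atoms.

Notes on the drawing. The reactant is a substituted urea: C2 is a carbonyl carbon, doubly bonded to O4, carrying an amino group and joined to N1. N1 has three partners: C2, a hydroxyl group and C5. C5 is the inner carbon of an ethynyl group, and its triple bond runs to a terminal carbon bearing one hydrogen. Keep the two oxygens apart when rereading this: the hydroxyl oxygen on N1 is outside the reacting set, and O4 is the one that takes up C5. The same goes for the nitrogens: N1 reacts, and the amino nitrogen on C2 carries no label. O4 and C5 stand at the two ends of the chain O4, C2, N1, C5. At the saddle point these reacting atoms form a ring of four atoms. C5-O4 forms and N1-C5 breaks in the same step, N1-C2 rises to a double bond and C2-O4 drops to a single bond. New in the product is an oxygen link: O4 joins C2 to the ethynyl group through C5, and N1 now bears the hydroxyl group and its double bond to C2.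

On geometries from B3LYP-D3(BJ)/def2-SVP throughout: electronic energies in the gas phase, with barriers from the minimum at the reactant end of the path. At B3LYP-D3(BJ)/def2-SVP this step's barrier is 66.5 kcal/mol, at ωB97M-V/def2-TZVP 64.5 kcal/mol: a move by -2.0 kcal/mol. In its class, 122 steps computed alike, the same change comes to -1.3 kcal/mol in the median and to between -2.6 kcal/mol and +2.0 kcal/mol in eight of ten: this step lies inside that span. Here the allowance outweighs the class's median move, -1.3 kcal/mol; for a next step computed alike expect the barrier at ωB97M-V/def2-TZVP within 3.3 kcal/mol of its barrier at B3LYP-D3(BJ)/def2-SVP plus the class's median: in the class itself that held for eight of ten or more of the steps. Taken as it is, this step's barrier at B3LYP-D3(BJ)/def2-SVP misses the one at ωB97M-V/def2-TZVP by 2.0 kcal/mol; once the median is added the distance is 0.7 kcal/mol (the sum: 65.2 kcal/mol): within the allowance. This step is one of the 122 steps counted.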